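`COC(=O)C[N+:3](=[CH2:7])[CH-:6][C:2](C)=[C:8](C)[CH3:9]`

H9-C7 has to be made and H9-C9 broken in the reaction `COC(=O)C[N+:3](=[CH2:7])[CH-:6][C:2](C)=[C:8](C)[CH3:9]>>COC(=O)C[N:3]([CH3:7])/[CH:6]=[C:2](/C)[C:8](C)=[CH2:9]`. The step drawn here, read from left to right, is a [1,6] shift of hydrogen from a methyl group, cis to the dipole on the far carbon of the vinyl group, to the methylene end of a vinyl azomethine ylide, giving an N-methyl-1-aminodiene. The reactant `[CH2:7]=[N+:3]([CH-:6][C:2](C)=[C:8](C)[CH3:9])CC(=O)OC` carries a formal positive charge on N3 and a formal negative charge on C6, which bears one hydrogen. N3 holds three carbon substituents: C7, a methylene carbon joined to it by a double bond; C6; and a methylene group that bears the methyl ester group. C6 is joined to C2, which carries a methyl group and is double-bonded to C8. C8 carries two methyl groups, and one of them is C9, the carbon that gives up H9. C7 and C9 are the ends of the chain C7, N3, C6, C2, C8, C9. In the product `[CH2:9]=[C:8](C)/[C:2](C)=[CH:6]\[N:3]([CH3:7])CC(=O)OC`, C7 bears the former H9 as the third hydrogen of a new methyl group on N3, and N3 is neutral. N3-C7 drops to a single bond, and C2-C6 rises to a double bond. C8-C2 drops to a single bond, and C9-C8 rises to a double bond, with C9 as a terminal methylene. The two barriers are taken from the reactant at its lowest located minimum; one level serves throughout, B3LYP-D3(BJ)/def2-SVP in the gas phase, for geometries and harmonic frequencies too; in this class one molecule passes through the saddle point. The zero-point energy is the vibrational energy left at absolute zero; the saddle point's share less the starting point's is added to the electronic barrier. A barrier of 1.7 kcal/mol with zero-point energy stands beside this step's electronic barrier of 3.1 kcal/mol: the correction is -1.4 kcal/mol. In the 127 steps counted for this class the median correction is -1.6 kcal/mol, four in five from -2.1 kcal/mol to -1.2 kcal/mol; this step's correction lies inside that range. For a further step of the class: its electronic barrier less 1.6 kcal/mol, margin 0.5 kcal/mol: enough in at least four of five counted steps. Here: 1.5 kcal/mol with the median correction, 1.7 kcal/mol by the calculation: 0.2 kcal/mol apart, inside the margin.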